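In the ketene `CC(C)[C:6](C)=[C:8]=O`, C6 carries a methyl group and an isopropyl group and is joined by a double bond to C8. C8 bears no group beyond its doubly bonded oxygen. In the aldehyde `CC[CH:1]=[O:2]`, which is propanal, C1 carries an ethyl group and one hydrogen and is joined by a double bond to O2. O2 bears no substituent. Both reactants are open-chain molecules, and the whole change is written `CC(C)[C:6](C)=[C:8]=O.CC[CH:1]=[O:2]>>CC[C@H:1]1[C@:6](C)(C(C)C)[C:8](=O)[O:2]1`.

Two bonds form in this step, and the drawn structures show none that breaks. The new bond C6-C1 forms between the substituted carbon of the ketene and the carbonyl carbon of the aldehyde. The new bond C8-O2 forms between the central carbon of the ketene and the aldehyde oxygen. C6-C8 drops to a single bond, and C1-O2 drops to a single bond. The double bond from C8 to its own oxygen stands unchanged in the product as drawn.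

The product `CC[C@@H]1OC(=O)[C@@]1(C)C(C)C` is a lactone with a four-membered ring. In `CC[C@H:1]1[C@:6](C)(C(C)C)[C:8](=O)[O:2]1` the ring runs from C1 through C6, C8 and O2 back to C1. C8 is now the lactone carbonyl carbon, bonded to the ring oxygen O2 and to C6. The methyl group and the isopropyl group both stay on C6, which is a quaternary ring carbon bonded to C1 and C8. The ethyl group and the hydrogen stay on C1, which is bonded to C6 and O2. C1 and C6 are both drawn as stereocentres with a defined configuration.

This reaction's class has a card, which rests on 32 reactions of our own computing; each is, as drawn, a [2+2] cycloaddition of a ketene with a carbonyl compound to a beta-lactone, and has a path that joins its two ends; all of them pair a disubstituted ketene with an aliphatic aldehyde, and vary in the second group, beside methyl, on the ketene's end carbon and in the group on the aldehyde's carbonyl carbon. Energies are electronic energies at ωB97M-V/def2-TZVP//B3LYP-D3(BJ)/def2-SVP in the gas phase; a barrier counts from the separated molecules. On the card the middle eight tenths of the barriers run from 16.3 kcal/mol to 26.7 kcal/mol, around a median of 22.8 kcal/mol. The card's test on itself: each member is left out in turn and given the median of the others; the mean absolute error is 3.5 kcal/mol, and 25% of the estimates lie within two kcal/mol. This reaction's own estimate, made without it, is 22.8 kcal/mol. Its calculated barrier is 25.2 kcal/mol. Against the card's middle eight tenths this barrier lies inside the span. At 2.4 kcal/mol too low, the estimate's miss is smaller than the card's mean error of 3.5 kcal/mol. At the saddle point, C6-C1 measures 2.13 Å to 2.56 Å in eight of ten of the card's reactions, 2.35 Å by the card's estimate and 2.32 Å in the calculation; C8-O2 measures 1.66 Å to 2.14 Å in eight of ten of the card's reactions, 1.85 Å by the card's estimate and 1.84 Å in the calculation. Judged by how far the bond changes have come, the transition state is early.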